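Frontier orbital energies open the analysis of the step `C[N-:2][N+:4]#[C:6]c1cc(F)cc(F)c1.[CH2:1]=[O:9]>>C[N:2]1[N:4]=[C:6](c2cc(F)cc(F)c2)[O:9][CH2:1]1`: partner A is `C[N-:2][N+:4]#[C:6]c1cc(F)cc(F)c1`, which bears N2, N4 and C6, and partner B is `[CH2:1]=[O:9]`, which bears C1 and O9. The calculation places the HOMO of partner A at -5.7 eV at B3LYP-D3(BJ)/def2-SVP and the LUMO of partner A at -1.6 eV at B3LYP-D3(BJ)/def2-SVP. For the second molecule it places the HOMO of partner B at -7.4 eV at B3LYP-D3(BJ)/def2-SVP and the LUMO of partner B at -1.3 eV at B3LYP-D3(BJ)/def2-SVP. Which pairing of a filled with an empty orbital has the narrower gap, and which partner does it mark as the giver of electrons? The gap from the HOMO of partner A to the LUMO of partner B at B3LYP-D3(BJ)/def2-SVP, 4.4 eV, is smaller than the gap from the HOMO of partner B to the LUMO of partner A at B3LYP-D3(BJ)/def2-SVP, 5.8 eV.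

The step drawn here, read from left to right, is a 1,3-dipolar cycloaddition of a nitrile imine to a carbonyl group.

The drawn structures fix the bond changes. The three-atom chain N2, N4, C6 carries a methyl group on N2 and a difluorophenyl ring on C6, and the carbonyl unit offers C1 and O9. Two bonds form, C6-O9 and N2-C1, and a five-membered ring closes. O9-C1 drops to a single bond, and C6-N4 drops from a triple to a double bond. How long are the new contacts at the saddle point, and how much of each bond exists there? The optimised structure has 2.22 Å for C6-O9 and 2.11 Å for N2-C1 at the transition state, and it shows a single imaginary frequency of 274i cm-1.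

To put the progress of each bond in numbers: the bond orders are of Wiberg's kind, in the IAO basis, at B3LYP-D3(BJ)/def2-SVP. In this structure, the bond order of N2-C1 at the transition state, 0.34, is larger than that of C6-O9, 0.19. The old multiple bonds stand at a bond order of 2.13 for C6-N4 at the transition state and a bond order of 1.64 for O9-C1. Where does the saddle point lie between the reactants and the product? On average the two forming bonds stand at 24% of their change in bond order, and this is an early transition state. Does an intermediate interrupt the path? In the calculation, the path has a single stage.

The energies come next, and for them unless something else is named, barriers are counted from the separated molecules and given in electronic energy, in the gas phase, at ωB97M-V/def2-TZVP//B3LYP-D3(BJ)/def2-SVP. What does it cost to bend each partner into shape? The electronic distortion energy of partner A at B3LYP-D3(BJ)/def2-SVP in the gas phase, 13.3 kcal/mol, is larger than that of partner B, 4.3 kcal/mol. Against this cost stands an electronic interaction energy of -21.3 kcal/mol between the two distorted partners at the transition state at B3LYP-D3(BJ)/def2-SVP in the gas phase.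

How high is the barrier? From the complex, the calculation gives a barrier of 5.2 kcal/mol at ωB97M-V/def2-TZVP//B3LYP-D3(BJ)/def2-SVP in the gas phase, in electronic energy, above the complex of the two partners. The second starting point gives a barrier of -0.7 kcal/mol at ωB97M-V/def2-TZVP//B3LYP-D3(BJ)/def2-SVP in the gas phase, in electronic energy, above the separated molecules.

Counted from the separated molecules this barrier is negative: the two first bind to a complex 5.9 kcal/mol below them, and the saddle point still lies below where they started.

Where does the step end? It arrives at the ring `CN1COC(c2cc(F)cc(F)c2)=N1`, with a reaction energy of -66.0 kcal/mol at ωB97M-V/def2-TZVP//B3LYP-D3(BJ)/def2-SVP in the gas phase, in electronic energy, between the separate, relaxed molecules of the two sides.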